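Let us put the two structures side by side on the board and find the one thing that separates them. The vinyl member is `C=C/[C:4](O)=[CH:3]/[NH2:5]`, the hydroxymethyl member is `OC/[C:4](O)=[CH:3]/[NH2:5]`. Everything we can read off is shared: an amino group N5 on C3, a hydroxyl group on C4, a double bond drawn between C3 and C4, and one hydrogen, H3, on C3. What varies is the remaining group on C4: a vinyl group in one case, a hydroxymethyl group in the other.

Where does that group sit relative to the reacting atoms? Written out for the vinyl member, the step is `C=C/[C:4](O)=[CH:3]/[NH2:5]>>C=C[CH:4](O)[C-:3]=[NH2+:5]`. H3 leaves C3 and arrives at C4. C3-H3 breaks, C4-H3 forms, and the three atoms C3, C4 and H3 make up a ring of three atoms at the transition state. The varied group therefore stands directly on an atom that receives a new bond. The products, `C=C[CH:4](O)[C-:3]=[NH2+:5]` and `[NH2+:5]=[C-:3][CH:4](O)CO`, are drawn with a negative formal charge on C3 and a positive one on N5, with C3-N5 raised to a double bond, and with C4 now carrying four single bonds.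

We write our questions down. How high is the barrier of such a shift between neighbouring carbons, and what does the exchange of the group on C4 do to it? How far has C4-H3 come at the saddle point, the bond that ends on the substituted carbon? How far has C3-H3 gone? And where does the step end in energy for each member?

For the energies we fix a convention: energies are given in electronic energy at ωB97M-V/def2-TZVP//B3LYP-D3(BJ)/def2-SVP in the gas phase, unless something else is named, and a barrier is counted from the minimum at the reactant end of the path. With that in place, the calculation finds that going from the vinyl member to the hydroxymethyl member lowers the barrier in electronic energy above the minimum at the reactant end of the path at ωB97M-V/def2-TZVP//B3LYP-D3(BJ)/def2-SVP in the gas phase by 3.2 kcal/mol, from 56.9 kcal/mol to 53.7 kcal/mol.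

Now we turn to the saddle points themselves, and here by bond order is meant the Wiberg bond order in the IAO basis, at B3LYP-D3(BJ)/def2-SVP. The group stands on C4. The bond to ask about at this point is C4-H3, then C3-H3, then the evenness of the two changes. Across all of these measures, the two members are about the same in the mean share of their change in bond order that the two forming and breaking bonds have made, the share of its change in bond order that C4-H3 has made, the share of its change in bond order that C3-H3 has made and the synchronicity, all at the transition state. As for the place of the saddle point along the path, the transition state is central in both members.

That leaves the far end of the path, where C4 has taken up H3 and the varied group stands on a carbon with four single bonds. At that end, the reaction energy in electronic energy between the minima at the two ends of the path at ωB97M-V/def2-TZVP//B3LYP-D3(BJ)/def2-SVP in the gas phase for the vinyl member, 35.0 kcal/mol, is higher than that for the hydroxymethyl member, 29.7 kcal/mol.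

Finally, we look at the barriers as the geometries' own method has them. The vinyl member shows a 59.9 kcal/mol barrier in electronic energy above the minimum at the reactant end of the path at B3LYP-D3(BJ)/def2-SVP in the gas phase for the vinyl member. The hydroxymethyl member has a 54.9 kcal/mol barrier in electronic energy above the minimum at the reactant end of the path at B3LYP-D3(BJ)/def2-SVP in the gas phase for the hydroxymethyl member.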